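`Cc1cc2[c:3]([C:8](=[O:7])[O-:6])[n:9][o:5][c:10]2cc1F`

Nothing here gets taken on trust, so start with the drawing and only the drawing. The anion has a five-membered ring fused to a benzene ring, and that benzene ring carries a methyl group and a fluorine. The five-membered ring holds one nitrogen and one oxygen, bonded to each other. C3 stands next to N9 and bears the carboxylate group through C8, whose two oxygens are O6 and O7; the negative charge sits on O6 as drawn. O5 stands between N9 and C10.

As drawn, the step reads `Cc1cc2[c:3]([C:8](=[O:7])[O-:6])[n:9][o:5][c:10]2cc1F>>Cc1cc([C:3]#[N:9])[c:10]([O-:5])cc1F.[C:8](=[O:7])=[O:6]`. As drawn, from left to right, this step is a Kemp decarboxylation, in which a 1,2-benzisoxazole-3-carboxylate loses carbon dioxide as the N-O bond breaks, drawn as one step.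

Check that against the atoms. Two bonds break as drawn: C8-C3, which ties the carboxylate group to the ring, and N9-O5, the link between the two ring heteroatoms. On the right of the arrow, C3 and N9 make up a cyano group, O5 carries the negative charge on C10, and C8 has gone off with O6 and O7 as carbon dioxide. The drawing shows where the atoms start and finish. It leaves open how high the path climbs, where its transition state lies, and in what order the two bonds give way.

A sceptic asks for terms before accepting any number. The setting, unless another is named: electronic energy, B3LYP-D3(BJ)/ma-def2-SVP (with p functions on hydrogen), a conductor-like polarizable continuum model of acetonitrile, with a barrier measured from the minimum at the reactant end of the path; the geometries were optimised in that medium too. Bond orders are Wiberg bond orders in the IAO basis and charges are IAO charges.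

What do C8-C3 and N9-O5 measure close to the reactant end? Once 2% of the stretch of the path in which the bonds change lies behind, the electronic energy at B3LYP-D3(BJ)/ma-def2-SVP (with p functions on hydrogen) in a conductor-like polarizable continuum model of acetonitrile has come to 3.9 kcal/mol above the minimum at the reactant end of the path; C8-C3 measures 1.56 Å (bond order 0.87), N9-O5 measures 1.48 Å (0.97).

Where does the transition state lie? The transition state is reached at 55% of the stretch of the path in which the bonds change.

And how high is it? The calculation finds a barrier of 19.9 kcal/mol at B3LYP-D3(BJ)/ma-def2-SVP (with p functions on hydrogen) in a conductor-like polarizable continuum model of acetonitrile, in electronic energy, above the minimum at the reactant end of the path. Beside it stands a barrier of 27.6 kcal/mol at ωB97M-V/def2-TZVP//B3LYP-D3(BJ)/ma-def2-SVP (with p functions on hydrogen) in a conductor-like polarizable continuum model of acetonitrile, in electronic energy, above the minimum at the reactant end of the path.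

Do the two bonds change together, or one after the other? Along the path N9-O5 changes before C8-C3.

At what point is each of them half changed? N9-O5 is half changed at 43% of the stretch of the path in which the bonds change, and C8-C3 is half changed at 59% of that stretch.

Which of the two stands further along at the saddle point itself? At the transition state, N9-O5 is further along than C8-C3.

Is that saddle point early, central or late? At the transition state the two breaking bonds stand, on average, at 56% of their change in bond order; under 40% counts as early and over 60% as late, so it is central; the per cent of the stretch measures something else, the place on the way.

The path has a single stage.

What remains of C8-C3 and N9-O5 further down the path? Once 75% of the stretch of the path in which the bonds change lies behind, the electronic energy at B3LYP-D3(BJ)/ma-def2-SVP (with p functions on hydrogen) in a conductor-like polarizable continuum model of acetonitrile has come to 15.6 kcal/mol above the minimum at the reactant end of the path; C8-C3 measures 2.01 Å (bond order 0.25), N9-O5 measures 2.30 Å (0.15).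

At 75% of that stretch the path is not yet at its end: the energy there lies 40.0 kcal/mol above the minimum at the product end of the path. The step has a reaction energy of -24.4 kcal/mol at B3LYP-D3(BJ)/ma-def2-SVP (with p functions on hydrogen) in a conductor-like polarizable continuum model of acetonitrile, in electronic energy, between the minima at the two ends of the path.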